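Read off the drawing `[CH:6]#[N+:2][CH2-:9].CC(=O)N(C)[C:3](C)=[CH2:4]>>CC(=O)N(C)[C@:3]1(C)[CH:6]=[N:2][CH2:9][CH2:4]1`, the reacting atoms of the ylide carry hydrogens alone, while C3 of the alkene carries a methyl group and an amide nitrogen. The step drawn here, read from left to right, is a 1,3-dipolar cycloaddition of a nitrile ylide to an alkene. On the left stands `[CH:6]#[N+:2][CH2-:9]`, the nitrile ylide, with one hydrogen on C6, two on C9, a formal positive charge on N2 and a formal negative charge on C9. Beside it stands `CC(=O)N(C)[C:3](C)=[CH2:4]`, the alkene, whose double bond is C3-C4. C4 is a bare methylene end. The amide nitrogen on C3 bears a methyl group of its own and an acetyl group. On the right stands one molecule, `CC(=O)N(C)[C@:3]1(C)[CH:6]=[N:2][CH2:9][CH2:4]1`, a five-membered ring with one nitrogen in it. Two bonds are new: C6-C3 joins the hydrogen-bearing end of the ylide to the substituted alkene carbon, and C9-C4 joins the two methylene ends. C3-C4 drops to a single bond. The triple bond of the ylide appears as a carbon-nitrogen double bond at C6, and the formal charges are gone from the drawing. No pair of atoms bonded on the left stands apart on the right. C3 is now a stereocentre, drawn in one configuration.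

In this class two molecules become one; energies, geometries and harmonic frequencies alike come from B3LYP-D3(BJ)/def2-SVP, gas phase; each reaction energy is the difference between the separate, relaxed molecules of the two sides: what the product side has, less what the reactant side has; each species counts as an ideal gas at 1 atm, 298.15 K. A correction of +20.4 kcal/mol leads from this step's reaction energy of -64.3 kcal/mol in electronic energy to -43.9 kcal/mol in free energy. Two molecules end as one, so free motion has turned into vibration: the entropy term alone comes to +15.6 kcal/mol; zero-point energy and thermal enthalpy make up the other +4.8 kcal/mol of the correction. Across all classes, over 22,021 computed steps in which two molecules become one (none larger than 28 non-hydrogen atoms), the correction has a median of +18.1 kcal/mol, and four in five lie between +16.1 kcal/mol and +19.7 kcal/mol; for a step whose class is not counted, that gives: electronic reaction energy plus 18.1 kcal/mol, margin 2.0 kcal/mol. That count is mostly of cycloadditions, though, and a whole class of any kind can lie outside its margin, often at about 15 kcal/mol. In this one class 262 steps are counted: median correction +19.4 kcal/mol, four fifths of them between +18.3 kcal/mol and +20.3 kcal/mol; this step lies over that range. The class's rule gives a further step's reaction energy in free energy as its electronic reaction energy plus 19.4 kcal/mol, give or take 1.1 kcal/mol, that range's farthest reach from its median; it is the correction's spread that the margin measures: how accurate the reaction energy is at this level is another matter. Here the rule by the count of molecules yields -46.2 kcal/mol and the calculation -43.9 kcal/mol: a gap of 2.3 kcal/mol, outside that rule's margin of 2.0 kcal/mol. Worked with the class's median, -64.3 kcal/mol plus 19.4 kcal/mol comes to -44.9 kcal/mol, 1.0 kcal/mol from the computed -43.9 kcal/mol, inside the class's margin of 1.1 kcal/mol; on this step the class's rule is the closer of the two; a step beyond the end of the class's range that lies nearer the median can still lie inside the class's margin, which is that range's longer side.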